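In `O=[c:4]1[o:5][c:6](-c2ccc(-c3ccccc3F)cc2)[n:9][s:2]1>>O=[C:4]=[O:5].Fc1ccccc1-c1ccc([C:6]#[N+:9][S-:2])cc1` the bonds that have to be broken are C6-O5 and S2-C4, and no new bond between two atoms is made. The step drawn here, read from left to right, is a loss of carbon dioxide from a 1,3,4-oxathiazol-2-one to a nitrile sulfide.

The reactant `O=[c:4]1[o:5][c:6](-c2ccc(-c3ccccc3F)cc2)[n:9][s:2]1` is built around a ring of five atoms, read round as S2, C4, O5, C6 and N9. C4 is the carbonyl carbon of that ring: it carries an exocyclic oxygen, which no label marks, and it is bonded within the ring to S2 and to O5. O5 links C4 to C6. C6 is bonded to N9 in the ring and carries the ring's one substituent, an aryl group; N9 is bonded to S2, which closes the ring. The aryl group on C6 is a benzene ring joined through one carbon, and the carbon para to that one bears a second benzene ring. That outer ring has a fluorine on the carbon ortho to the link between the two rings. None of the aryl atoms carries a label, and none of their bonds is among those that change.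

Cleaving C6-O5 and S2-C4 opens the ring at two places and divides it into two fragments: one holds C4, O5 and the exocyclic oxygen, the other C6, N9, S2 and the aryl group. C4-O5 rises to a double bond, and C4 in `O=C=O` bears two double-bonded oxygens. In `Fc1ccccc1-c1ccc([C:6]#[N+:9][S-:2])cc1`, C6-N9 is a triple bond, N9 has a formal positive charge, and S2, now terminal, has a formal negative charge.

Gas phase, electronic energies, barriers from the reactant at its lowest located minimum; the geometries come from B3LYP-D3(BJ)/def2-SVP. At B3LYP-D3(BJ)/def2-SVP this step's barrier is 33.7 kcal/mol, at ωB97M-V/def2-TZVP 41.5 kcal/mol: a move by +7.8 kcal/mol. In its class, 97 steps computed alike, the same change comes to +7.5 kcal/mol in the median and to between +6.5 kcal/mol and +8.0 kcal/mol in eight of ten: this step lies inside that span. A next step of this class computed alike: its barrier at B3LYP-D3(BJ)/def2-SVP plus the class's median, give or take 1.0 kcal/mol, is what to expect at ωB97M-V/def2-TZVP: it held in eight of ten or more of these steps. For this step too the sum came within the allowance: 41.2 kcal/mol, 0.3 kcal/mol from its barrier at ωB97M-V/def2-TZVP.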